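`[CH2:6]=[CH:7][CH:3]=[O:5].CCO[CH:2]=[CH2:9]`

Which bonds change in the ring of six atoms C6, C7, C3, O5, C9 and C2 when the two molecules of this step become one? The step as drawn is `[CH2:6]=[CH:7][CH:3]=[O:5].CCO[CH:2]=[CH2:9]>>CCO[C@H:2]1[CH2:6][CH:7]=[CH:3][O:5][CH2:9]1`. As drawn, from left to right, this step is a hetero-Diels-Alder reaction of a heterodiene with an alkene. The answer starts on the left. Propenal, `[CH2:6]=[CH:7][CH:3]=[O:5]`, is the heterodiene: its double bonds C6-C7 and C3-O5 stand at the two ends of the single bond C7-C3, with C6 a methylene end and C3 the aldehyde carbon. Ethyl vinyl ether, `CCO[CH:2]=[CH2:9]`, is the alkene: its double bond is C2-C9, the ethoxy group stands on C2, and C9 is a methylene end. The right side holds one molecule, `CCO[C@H:2]1[CH2:6][CH:7]=[CH:3][O:5][CH2:9]1`, a dihydropyran in which C2 is a stereocentre. Two bonds form: C6-C2 joins the methylene end of propenal to the ethoxy-bearing carbon, and O5-C9 joins the aldehyde oxygen to the methylene end of the ether. C6-C7 drops to a single bond, C3-O5 drops to a single bond, and C2-C9 drops to a single bond. C7-C3 rises to a double bond. The class is one in which two molecules become one; the level is B3LYP-D3(BJ)/def2-SVP in the gas phase, for geometries and harmonic frequencies too; both reaction energies are taken between the separate, relaxed molecules of the two sides, the reactant side's energy being taken off the product side's; free energies are for ideal gases at 298.15 K, each species at 1 atm. This step's reaction energy is -26.9 kcal/mol in electronic energy and -8.6 kcal/mol in free energy: a correction of +18.3 kcal/mol. Two molecules end as one, so free motion has turned into vibration: the entropy term alone comes to +14.3 kcal/mol; beside the entropy term stands +4.0 kcal/mol of zero-point energy and thermal enthalpy. Over all 22,021 computed steps in which two molecules become one, whatever their class, none larger than 28 non-hydrogen atoms, the median correction is +18.1 kcal/mol, four in five from +16.1 kcal/mol to +19.7 kcal/mol; where no class is known, add 18.1 kcal/mol to the electronic reaction energy and keep a margin of 2.0 kcal/mol. That count is mostly of cycloadditions, though, and a whole class of any kind can lie outside its margin, often at about 15 kcal/mol. Set apart as this class, 174 counted steps show a median correction of +19.1 kcal/mol, with +18.3 kcal/mol to +19.8 kcal/mol for four in five; the step told here stands at the lower end of that range. The finer rule puts the reaction energy in free energy of a further step of the class at its electronic reaction energy plus 19.1 kcal/mol, margin 0.8 kcal/mol, that range's farthest reach from its median; neither margin says how accurate a reaction energy is at this level: each measures the spread of the correction. On this step, by the count of molecules alone, -26.9 kcal/mol plus 18.1 kcal/mol gives -8.8 kcal/mol, 0.2 kcal/mol from the computed -8.6 kcal/mol: inside the count's margin of 2.0 kcal/mol. With the class's median instead, -26.9 kcal/mol plus 19.1 kcal/mol makes -7.8 kcal/mol, 0.8 kcal/mol away from the computed -8.6 kcal/mol, inside the class's margin of 0.8 kcal/mol; on this step the rule by the count of molecules is the closer of the two.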